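A: On seeing the structures, the forecaster thought of the two methylene carbons opposite each other in the ring.

B: Put the step in front of us before we go on.

A: Here it is: `C[C:5]1=[CH:4][CH2:1][C:6](C2CCCC2)=[CH:11][CH2:8]1>>C[c:5]1[cH:4][cH:1][c:6](C2CCCC2)[cH:11][cH:8]1.[H][H]`. The step drawn here, read from left to right, is a loss of dihydrogen from a cyclohexa-1,4-diene to an arene.

B: Take me through the atoms.

A: The ring has six atoms. C1 carries H1 and C8 carries H8. C1 stands between C4 and C6, and C8 stands between C5 and C11. The H1-H8 bond forms, while H1-C1 and C8-H8 break.

B: And the substituents?

A: A methyl group stands on C5 and a cyclopentyl group on C6. Both of these are alkene carbons as drawn.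

B: What did the forecaster make of those two groups?

A: The forecaster reasoned that they should change the barrier only slightly. It pictured them as weak donors away from the reaction site.

B: And the motion itself?

A: The forecaster pictured one cyclic shift of six electrons. Both carbon-hydrogen bonds should lengthen as H1 and H8 close in.

B: What would that cost?

A: The forecaster argued that reaching the arene would supply the driving force. It expected that gain to leave the cost of breaking two carbon-hydrogen bonds at once. That cost should fix the barrier, since the new bond would still be incomplete.

B: And the look of the saddle point?

A: The forecaster expected H1-H8 to be mostly bonded there. It expected both carbon-hydrogen bonds to be plainly stretched. It judged the transition state central because bond breaking and bond making should both be partly advanced.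

B: Now the calculation. How high is the climb?

A: Energies are given in electronic energy with zero-point energy at B3LYP-D3(BJ)/def2-TZVP//B3LYP-D3(BJ)/def2-SVP in the gas phase, unless something else is named, and a barrier is counted from the reactant at its lowest located minimum. The calculation gives a barrier of 42.2 kcal/mol in electronic energy with zero-point energy above the reactant at its lowest located minimum at B3LYP-D3(BJ)/def2-TZVP//B3LYP-D3(BJ)/def2-SVP in the gas phase. The blind forecast of 43.0 kcal/mol for the barrier in electronic energy with zero-point energy above the reactant at its lowest located minimum at B3LYP-D3(BJ)/def2-TZVP//B3LYP-D3(BJ)/def2-SVP in the gas phase lies 0.8 kcal/mol over the calculated value and counts as a hit.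

B: And the step from end to end?

A: For the overall step there is a -9.8 kcal/mol reaction energy in electronic energy with zero-point energy between the separate, relaxed molecules of the two sides at B3LYP-D3(BJ)/def2-TZVP//B3LYP-D3(BJ)/def2-SVP in the gas phase.

B: Is the structure at the top a true saddle point?

A: The optimised structure has a single imaginary frequency of 1441i cm-1.

B: How long is the new bond there?

A: The path closes with H1-H8 at 0.76 Å at the product end of the path. The optimised structure has H1-H8 at 1.04 Å at the transition state. The forecast of 1.02 Å for H1-H8 is 0.02 Å shorter than the calculated value and counts as a hit.

B: The bond at C8?

A: The path opens with C8-H8 at 1.11 Å at the reactant end of the path, and the optimised structure then has C8-H8 at 1.50 Å at the transition state. The forecast of 1.38 Å for C8-H8 is 0.12 Å shorter than the calculated value.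

B: And its partner at C1?

A: H1-C1 at the transition state, 1.51 Å, and C8-H8, 1.50 Å, are about the same.

B: What do the bond orders say?

A: The bond orders are of Wiberg's kind, in the IAO basis and the charges are IAO charges, at B3LYP-D3(BJ)/def2-SVP. The computed structure has an H1-C1 bond order of 0.46 at the transition state and a C8-H8 bond order of 0.46, beside an H1-H8 bond order of 0.43. Around the ring it has a C4-C5 bond order of 1.66 and a C1-C4 bond order of 1.20.

B: Charges on the leaving hydrogens?

A: The computed charges give H1 with a charge of 0.13 e at the reactant end of the path, and next comes H1 with a charge of 0.03 e at the transition state. Its carbon has C1 with a charge of -0.24 e at the reactant end of the path, and next comes C1 with a charge of -0.16 e at the transition state.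

B: Where does the transition state stand along the way?

A: H1-C1 has made 50% of its change in bond order, and C8-H8 has made 50% of its change in bond order. H1-H8 has made 43% of its change in bond order. By that measure it falls short of the forecaster's guess that it would be mostly bonded. On average the three forming and breaking bonds stand at 48% of their change in bond order. The blind forecast that the transition state would be central holds: this is a central transition state.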